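Start with what you can read off the drawing, before any number. Both reactions use `Cl[C:3]#[N+:7][N-:6]c1ccccc1`, where chlorine sits on C3 and a phenyl ring on N6. N7 stands between those two atoms, with the positive formal charge on N7 and the negative one on N6. The other partner is either `[CH2:4]=[C:8](C)C(C)=O` or `[CH2:4]=[C:8](C)CO`. In each of these alkenes C4 is a bare methylene end, while C8 carries a methyl group and the group that varies, acetyl or hydroxymethyl.

What does the whole step look like? Here is the acetyl case: `Cl[C:3]#[N+:7][N-:6]c1ccccc1.CC(=O)[C:8](C)=[CH2:4]>>CC(=O)[C@:8]1(C)[N:6](c2ccccc2)[N:7]=[C:3](Cl)[CH2:4]1`. Two bonds form, C3-C4 and N6-C8, while C3-N7 drops from a triple to a double bond and C4-C8 drops to a single bond. The drawn product has a ring of five atoms: C3, C4, C8, N6 and N7.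

So where does the one change sit? It stands directly on C8, an atom that gains a bond. In the acetyl member a carbonyl carbon is bonded to C8, and the carbonyl group is drawn in conjugation with the double bond. In the hydroxymethyl member a saturated carbon stands between C8 and the oxygen.

What would you predict from that alone? The forecaster reasoned that the acetyl group would pull electron density out of the double bond and lower its empty orbital. It reasoned that the carbonyl would stay in conjugation with the alkene at the transition state. The forecaster argued that the hydroxymethyl group would offer no conjugation and at best a weak inductive pull. The forecaster expected a clearly lower barrier for the acetyl alkene.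

You need one convention here: the level is ωB97M-V/def2-TZVP//B3LYP-D3(BJ)/def2-SVP in the gas phase, the energies are given in electronic energy and a barrier is counted from the separated molecules, unless something else is named. The blind forecast that the acetyl member would have the lower barrier holds: the barrier in electronic energy above the separated molecules at ωB97M-V/def2-TZVP//B3LYP-D3(BJ)/def2-SVP in the gas phase for the acetyl member, -2.7 kcal/mol, is lower than that for the hydroxymethyl member, -0.1 kcal/mol. As for the size of the separation, the blind forecast of 3.0 kcal/mol for the gap by which the acetyl member would lie below the other, both barriers taken in electronic energy above the separated molecules at ωB97M-V/def2-TZVP//B3LYP-D3(BJ)/def2-SVP in the gas phase, came out 0.4 kcal/mol too large, which counts as a hit. In the calculation, the barrier in electronic energy above the separated molecules at ωB97M-V/def2-TZVP//B3LYP-D3(BJ)/def2-SVP in the gas phase of the hydroxymethyl member lies 2.6 kcal/mol above that of the acetyl member.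

Now open up the two transition states. The varied group stands on C8, so begin with the bond that closes there. How long is N6-C8 in each member? N6-C8 at the transition state of the hydroxymethyl member, 2.82 Å, is longer than that bond at the transition state of the acetyl member, 2.71 Å. And what about C3-C4, at the methylene end of the alkene? C3-C4 at the transition state of the hydroxymethyl member, 2.37 Å, is shorter than that bond at the transition state of the acetyl member, 2.42 Å.

Where on the path do these structures stand? The transition state is early in both members. You also need to know what a bond order means here: by bond order is meant the Wiberg bond order in the IAO basis, at B3LYP-D3(BJ)/def2-SVP. Read that way, the two members are about the same in the mean share of their change in bond order that the two forming bonds have made and the synchronicity, all at the transition state.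

Where does the step end, once the ring has closed? The reaction energy in electronic energy between the separate, relaxed molecules of the two sides at ωB97M-V/def2-TZVP//B3LYP-D3(BJ)/def2-SVP in the gas phase for the hydroxymethyl member, -79.1 kcal/mol, is lower than that for the acetyl member, -74.9 kcal/mol. Weigh a second pair of barriers as well: the barrier in electronic energy above the separated molecules at B3LYP-D3(BJ)/def2-SVP in the gas phase for the acetyl member, -7.7 kcal/mol, and that for the hydroxymethyl member, -7.4 kcal/mol, are about the same.

Does a distance at the transition state go along with the barrier here?

In this pair the lower barrier in electronic energy above the separated molecules at ωB97M-V/def2-TZVP//B3LYP-D3(BJ)/def2-SVP in the gas phase goes with the shorter N6-C8 distance at the transition state.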